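A: The forecaster had the two drawn structures, the bonds that change, the level and the medium. It had no geometry, no energy and no bond order from the calculation. The reactant is `[CH2:6]=[N:2]C[NH:9][C:5](N)=[O:8]` and the product is `NC1=NCNCO1`.

B: What can be read off the drawings alone?

A: An open chain becomes a ring of six atoms. H9 leaves N9 and ends on N2, and O8 becomes attached to C6. In the drawings C5-O8 drops to a single bond, N9-C5 rises to a double bond, and C6-N2 drops to a single bond. An amino group stays on C5, outside the ring.

B: Which part did the forecaster think would cost the energy?

A: The forecaster judged the hydrogen transfer to be the costly part. It reasoned that N9 and N2 are separated by a single methylene carbon, so that the two nitrogens could not line up well for the transfer. It also expected the urea part to twist out of its conjugated arrangement so that O8 could reach C6. The forecaster thought that the amino group would push electron density toward O8, and that N2 would be a reasonably basic acceptor. With nothing at hand to carry the proton across, it expected the barrier to stay costly all the same.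

B: And the geometry at the saddle point?

A: The forecaster pictured H9 roughly midway between the nitrogens and somewhat closer to N2. It reasoned that the oxygen attack would build negative charge on N2 and would strengthen the new bond to hydrogen. The carbon-oxygen bond was expected to be partly made. Since both motions were thought to be coupled, the forecaster expected a central transition state.

B: Then the calculation. Where does H9 stand at the saddle point?

A: On the side it leaves, the optimised structures have N9-H9 at 1.02 Å at the reactant end of the path and N9-H9 at 1.48 Å at the transition state. On the receiving side the saddle point shows N2-H9 at 1.22 Å. The forecast of 1.35 Å for N2-H9 came out 0.13 Å too long, which counts as a hit.

B: What about the ring closure?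

A: The same structure has C6-O8 at 3.06 Å, and the finished ring has C6-O8 at 1.45 Å at the product end of the path. On this distance, the blind forecast of 1.95 Å for C6-O8 at the transition state came out 1.11 Å too short.

B: How far have the bonds come, counted in bond order?

A: A convention is needed here: charges are IAO charges and bond orders are Wiberg bond orders in the IAO basis, at B3LYP-D3(BJ)/def2-SVP. By that count, N9-H9 stands at 64% of its change in bond order at the transition state, and N2-H9 stands at 60% of its change in bond order. For the ring-closing bond, C6-O8 stands at 4% of its change in bond order.

B: Does the path tell the sequence as well?

A: It does: along the path N9-H9 and N2-H9 change together, and along the path C6-O8 lags behind N2-H9. As for its form, the path runs in two stages through a single transition state, with no minimum between them.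

B: Where along the path does that put the saddle point?

A: The computed bond orders give an overall figure: on average the three forming and breaking bonds stand at 43% of their change in bond order at the transition state. Regarding the position, the blind forecast that the transition state would be central holds: this is a central transition state.

B: Now the energies. What are they counted from?

A: Throughout, energies are given in electronic energy at ωB97M-V/def2-TZVP//B3LYP-D3(BJ)/def2-SVP in the gas phase, unless something else is named, and a barrier is counted from the minimum at the reactant end of the path. Between the two ends the calculation finds a reaction energy in electronic energy between the minima at the two ends of the path at ωB97M-V/def2-TZVP//B3LYP-D3(BJ)/def2-SVP in the gas phase that comes to 3.8 kcal/mol.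

B: And the height of the saddle point?

A: The climb comes out as a barrier of 50.0 kcal/mol in electronic energy above the minimum at the reactant end of the path at ωB97M-V/def2-TZVP//B3LYP-D3(BJ)/def2-SVP in the gas phase. Against that number, the blind forecast of 37.0 kcal/mol for the barrier in electronic energy above the minimum at the reactant end of the path at ωB97M-V/def2-TZVP//B3LYP-D3(BJ)/def2-SVP in the gas phase came out 13.0 kcal/mol too low.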